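The 3-fluorophenyl member: `C[C:8]1=[C:1](c2cccc(F)c2)[C@@H:3]2CC[C@H:7]1[C:5]2=[O:6]>>C[C:8]1=[CH:7]CC[CH:3]=[C:1]1c1cccc(F)c1.[C-:5]#[O+:6]`. The trifluoromethoxy member: `C[C:8]1=[C:1](OC(F)(F)F)[C@H:3]2CC[C@@H:7]1[C:5]2=[O:6]>>C[C:8]1=[CH:7]CC[CH:3]=[C:1]1OC(F)(F)F.[C-:5]#[O+:6]`. Each of the two reactions drawn here, read from left to right, is a cheletropic loss of carbon monoxide from a cyclic ketone to a diene.

The two reactants differ at one position: C1 carries a 3-fluorophenyl ring in the 3-fluorophenyl member, joined through a ring carbon, and a trifluoromethoxy group in the trifluoromethoxy member, joined through its oxygen. Each reactant is a bridged bicyclic ketone: a six-membered carbon ring that holds one carbon-carbon double bond, spanned by a one-atom carbonyl bridge. C1 and C8 are the two alkene carbons, and C8 bears a methyl group. C3 and C7 are the bridgeheads, linked on one side by two methylene units and on the other through C1 and C8. Each bridgehead is bonded to the carbonyl carbon C5, which bears O6. In both reactions two bonds break, C3-C5 and C7-C5, and C5 leaves with O6. No bond forms between atoms that were apart. C3-C1 rises to a double bond, as does C8-C7; C1-C8 drops to a single bond, and C5-O6 rises to a triple bond. The changed group stands on C1, an atom of neither broken bond, next to C3, which loses its bond to C5. The products are carbon monoxide, made up of C5 and O6, and a cyclohexadiene that keeps the methyl group on C8 and the varied group on C1.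

Both members' barriers are counted from the reactant at its lowest located minimum; the level B3LYP-D3(BJ)/def2-SVP and the gas phase hold for every barrier here; no lower barrier is named where the two lie within 1.0 kcal/mol; no structure is optimised anew for the other kind of energy: geometries and harmonic frequencies are those of B3LYP-D3(BJ)/def2-SVP; the free energies are for 298.15 K, each molecule taken as an ideal gas at 1 atm. The 3-fluorophenyl member comes to a barrier of 36.5 kcal/mol in electronic energy, the trifluoromethoxy member to one of 34.4 kcal/mol: the two lie 2.1 kcal/mol apart, and the trifluoromethoxy member has the lower barrier. In free energy the calculation gives 33.0 kcal/mol for the 3-fluorophenyl member and 31.5 kcal/mol for the trifluoromethoxy member; the gap is 1.5 kcal/mol, and the lower barrier is the trifluoromethoxy member's. Between electronic energy and free energy the two barriers move by -3.5 kcal/mol (the 3-fluorophenyl member) and -2.9 kcal/mol (the trifluoromethoxy member); with its sign, as the trifluoromethoxy member's barrier less the 3-fluorophenyl member's, the gap reads -2.1 kcal/mol and then -1.5 kcal/mol: a move of 0.6 kcal/mol. Over 320 counted pairs, made of 264 reactions of this class, the sizes of the moves have these medians: 3.0 kcal/mol for a barrier, 0.3 kcal/mol for a gap; for eight of ten gaps the move is 0.8 kcal/mol or less; the order that is called in electronic energy, in 131 pairs, stands in free energy in 111, is turned round in none and is too close to call in 20; the count holds this pair too. With a further pair of the class in view, the estimate of the gap in free energy is the gap in electronic energy, to within 0.8 kcal/mol in eight cases of ten; the barriers themselves move at least twice as far: 3.0 kcal/mol in the median against 0.3 kcal/mol; these numbers leave aside how near the harmonic treatment comes to the truth. With 0.6 kcal/mol, the move of this pair's gap lies within the 0.8 kcal/mol that eight of ten keep; and the order stands: the lower barrier is the trifluoromethoxy member's in electronic energy and in free energy.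

How often such an estimate holds was counted on some computed cases of the class; for further cases it may hold less often.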